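Question: which bonds have to be made and broken to turn the two molecules on the left of `FC(F)(F)[C:7]([CH:1]=[C:10]=[O:3])=[O:5].C[C:6]#[CH:8]>>C[c:6]1[o:5][c:7](C(F)(F)F)[cH:1][c:10](=[O:3])[cH:8]1` into the one on the right, and what does each molecule bring to them?

As drawn, from left to right, this step is a [4+2] cycloaddition of an alpha-oxoketene with an alkyne to a 4H-pyran-4-one.

Two bonds have to be made: O5-C6 and C10-C8. Nothing has to be broken outright, since every pair of atoms bonded on the left is still bonded on the right; what is given up lies within multiple bonds. The alpha-oxoketene brings a chain of four atoms, O5, C7, C1 and C10, running from its ketone oxygen to its ketene carbon. The alkyne, propyne, brings the two carbons of its triple bond, C6 and C8. C6 carries the methyl group and C8 carries a hydrogen, and the drawing joins C6 to O5 and C8 to C10. On the right stands a single molecule with a six-membered ring that holds O5 as its one ring oxygen. O3 stands outside that ring, on C10. Within the chain, C7-C1 rises to a double bond, while O5-C7 drops to a single bond and C1-C10 drops to a single bond. C6-C8, triple in the alkyne, drops to a double bond. C7 carries the trifluoromethyl group, and C1 carries a hydrogen.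

The level is B3LYP-D3(BJ)/def2-SVP in the gas phase, for geometries and harmonic frequencies too; both reaction energies are taken between the separate, relaxed molecules of the two sides, the reactant side's energy being taken off the product side's; the class is one in which two molecules become one; free energies are for ideal gases at 298.15 K, each species at 1 atm.

In electronic energy the reaction energy is -64.0 kcal/mol, in free energy -45.2 kcal/mol: this step's correction comes to +18.8 kcal/mol.

+14.8 kcal/mol is the entropy term by itself: two freely moving molecules have become one, which trades translation and rotation for vibration; zero-point energy and thermal enthalpy make up the other +4.0 kcal/mol of the correction.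

Leaving the class aside and counting all 22,021 computed steps in which two molecules become one, none larger than 28 non-hydrogen atoms, the correction has a median of +18.1 kcal/mol, and four in five lie between +16.1 kcal/mol and +19.7 kcal/mol; so a step of no known class is estimated by its electronic reaction energy plus 18.1 kcal/mol, with 2.0 kcal/mol as the margin. That count is mostly of cycloadditions, though, and a whole class of any kind can lie outside its margin, often at about 15 kcal/mol.

Counting this class alone, 277 steps give a median correction of +18.8 kcal/mol, four in five between +17.5 kcal/mol and +20.1 kcal/mol; the step told here stands inside that range.

The finer rule puts the reaction energy in free energy of a further step of the class at its electronic reaction energy plus 18.8 kcal/mol, margin 1.3 kcal/mol (how far that range reaches from its median); the margins told here describe the correction's spread, not the reaction energy's accuracy.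

This step by the coarser rule: -45.9 kcal/mol, against -45.2 kcal/mol from the calculation, a gap of 0.7 kcal/mol, inside that rule's margin of 2.0 kcal/mol.

With the class's median, -64.0 kcal/mol plus 18.8 kcal/mol, the estimate for this step, -45.2 kcal/mol, meets the computed value to the tenth; here the class's rule comes nearer.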